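I start with the drawing: `C[C:7](N)=[N+:1]=[CH-:8].[CH4:3]>>C[CH:7](N)/[N:1]=[CH:8]\[CH3:3]`. C7 carries a methyl group and an amino group and is double-bonded to N1. N1 bears the formal plus charge. C8, at the other end of that chain, bears the formal minus charge and one hydrogen. The other molecule is methane, with four hydrogens on C3. I fix the names now: partner A is `[CH-:8]=[N+:1]=[C:7](C)N`, which bears N1, C7 and C8, and partner B is `[CH4:3]`, which bears H3 and C3.

What has to change? C3-C8 forms. C7-H3 forms. C3-H3 breaks. C7-N1 drops to a single bond. So two bonds form, one breaks, and C7 ends up saturated. That is the step, and I commit to reading it as one event only if the path says so.

How hard should this be? The forecaster reasoned that methane was the least activated partner possible. It thought the carbon-hydrogen bond strong and nonpolar. The forecaster argued that the amino group would tame the dipole further. It reasoned that the dipole would have to bend at nitrogen in the cyclic arrangement. From all this one would expect a hard step.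

One convention comes in here: by bond order is meant the Wiberg bond order in the IAO basis, by charge the IAO charge, at B3LYP-D3(BJ)/def2-SVP.

The forecaster reasoned that a carbon-hydrogen bond would stretch more easily than the new carbon-carbon bond would form. It expected C7-H3 to be short already and C3-C8 to be still long, and it expected C7-H3 to stand further along in bond order.

Now the geometry. I anchor the ends first: the path starts from C3-H3 at 1.10 Å at the reactant end of the path and finishes with C3-C8 at 1.51 Å at the product end of the path and C7-H3 at 1.11 Å. Between them lies the saddle point, with C3-C8 at 2.41 Å and C7-H3 at 1.34 Å and C3-H3 at 1.41 Å at the transition state. On C3-C8, the forecast of 2.25 Å for C3-C8 is 0.16 Å shorter than the calculated value. The forecast of 1.45 Å for C7-H3 is 0.11 Å longer than the calculated value.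

How far has each bond come? C3-C8 stands at 34% of its change in bond order, and C7-H3 stands at 51% of its change in bond order. C3-H3 stands at 51% of its change in bond order. The blind forecast that C7-H3 would be further along than C3-C8 at the transition state has the numbers leaning in its favour: they put C7-H3 ahead, though not by enough on every measure for a firm call. And C7-N1? The optimised structure has a bond order of 1.06 for C7-N1 at the transition state. On average the three forming and breaking bonds stand at 45% of their change in bond order. I can place the saddle point now: the path runs in one stage, and this is a central transition state.

Next come the energies. The level is ωB97M-V/def2-TZVP//B3LYP-D3(BJ)/def2-SVP in the gas phase and the energies are given in electronic energy, unless something else is named; a barrier is counted from the complex of the two partners. What does it cost to bend each partner into shape? Partner A needs 36.1 kcal/mol of electronic energy to distort partner A into its transition-state shape at B3LYP-D3(BJ)/def2-SVP in the gas phase. Partner B needs 29.7 kcal/mol of electronic energy to distort partner B into its transition-state shape at B3LYP-D3(BJ)/def2-SVP in the gas phase. Against that cost stands an electronic interaction energy of -24.2 kcal/mol between the two distorted partners at the transition state at B3LYP-D3(BJ)/def2-SVP in the gas phase.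

How high is the climb? The calculation gives a barrier of 47.2 kcal/mol in electronic energy above the complex of the two partners at ωB97M-V/def2-TZVP//B3LYP-D3(BJ)/def2-SVP in the gas phase. The blind forecast of 40.0 kcal/mol for the barrier in electronic energy above the complex of the two partners at ωB97M-V/def2-TZVP//B3LYP-D3(BJ)/def2-SVP in the gas phase lies 7.2 kcal/mol under the calculated value.

Where does the step end? It ends with a reaction energy in electronic energy between the minima at the two ends of the path at ωB97M-V/def2-TZVP//B3LYP-D3(BJ)/def2-SVP in the gas phase that comes to -44.2 kcal/mol.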